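`Nc1nccc(-c2c[c:8]([C:4](N)=O)[c:9](-[c:2]3[c:1]([CH3:6])ccc(Cl)[cH:5]3)[n:3]2[CH3:7])n1`
`C[c:12]1on[c:16]([CH3:11])[c:14]1-[c:13]1[c:15]2c(cc[cH:17]1)N(c1ccc(C#N)c(C(F)(F)F)c1)CCC2`
`C/N=C1\S/C(=C\c2c[c:22]([CH3:20])[n:19](-[c:21]3[cH:24]cc(C)c[c:25]3C)[c:18]2C)C(=O)N1C`

A five-membered ring holding N3 carries a benzene ring through the bond C2-C9, and a pyrimidine ring with an amino group hangs off the other carbon bonded to N3: this is molecule A, `Nc1nccc(-c2c[c:8]([C:4](N)=O)[c:9](-[c:2]3[c:1]([CH3:6])ccc(Cl)[cH:5]3)[n:3]2[CH3:7])n1`. Behind both energies and geometries stands OrbMol v2, a neural network potential. For each compound in these notes I sketch the two rings end-on, then pencil in the atoms one bond out from the axis. Around C2-C9 of molecule A, C8 bears an acyl carbon, N3 bears a methyl group, C1 bears a methyl group and C5 bears a hydrogen. That acyl carbon, C4, belongs to a primary amide, and the benzene ring also has a chlorine on the carbon bonded to C5. In the flat form of molecule A C1 lines up with N3, and C5 with C8.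

A five-membered ring with neighbouring oxygen and nitrogen atoms joins a benzene ring through C14-C13: this is molecule B, `C[c:12]1on[c:16]([CH3:11])[c:14]1-[c:13]1[c:15]2c(cc[cH:17]1)N(c1ccc(C#N)c(C(F)(F)F)c1)CCC2`. The nitrogen of the fused six-membered ring carries a further benzene ring, which has cyano and trifluoromethyl groups. Next to the axis of molecule B, C12 bears a methyl group, C16 bears a methyl group, C17 bears a hydrogen and C15 belongs to a fused ring. In the flat form of molecule B C16 lines up with C17, and C12 with C15.

A five-membered ring holding N19 joins a benzene ring through N19-C21: this is molecule C, `C/N=C1\S/C(=C\c2c[c:22]([CH3:20])[n:19](-[c:21]3[cH:24]cc(C)c[c:25]3C)[c:18]2C)C(=O)N1C`. The carbon bonded to C18 leads through a single methine carbon to another five-membered ring, which holds sulfur, a nitrogen with a methyl group, a carbonyl and an imine. Around N19-C21 of molecule C, C18 bears a methyl group, C22 bears a methyl group, C24 bears a hydrogen and C25 bears a methyl group. A further methyl group sits across the benzene ring from C21. Going through the plane brings C22 of molecule C past C24 and C18 past C25.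

The step, each time, is the passage of two linked aromatic rings through one plane. How do the three barriers rank? Geometry comes first in my notes, one compound at a time. The twist about C2-C9 of molecule A reads 15° at the saddle, against about 80° in the form it leaves and about 90° in the form it reaches. On the edge where C1 of molecule A faces N3, the closest contact at the saddle point is H6···H7 at 1.97 Å. C8-C4 of molecule A turns as well on the way. The twist of one ring against the other of molecule B reads 10° at the saddle point, against about 60° in the form it leaves and about 70° in the form it reaches. At the transition state, where C16 of molecule B meets C17, H11···H17 is down to 1.96 Å. The twist of one ring against the other of molecule C goes from about 85° in the form it leaves to 11° at the transition state and to about 85° in the form it reaches. Where C22 of molecule C passes C24, the nearest approach is H20···H24 at 1.87 Å. The potential was built to copy ωB97M-V/def2-TZVPD. Now for the energies, taken in drawing order. Gas-phase electronic energy is meant, counted from the starting minimum. The climb tops out at a saddle point 27.4 kcal/mol above the start for molecule A. Each barrier comes from one starting conformer only. Counted from the start, the final form of molecule A is 1.0 kcal/mol higher. One transition state was found for each molecule, and more may exist. The second entry in my table gives a barrier of 16.9 kcal/mol for molecule B, and end minus start of molecule B comes to 0.6 kcal/mol, and the two count as level. The third entry lists a saddle point 36.3 kcal/mol above the start for molecule C. End minus start of molecule C comes to 0.0 kcal/mol, and the two count as level. Time to write the ranking into the margin. The barriers rise in the order molecule B, molecule A, molecule C. Molecule C alone has a nitrogen at one end of its axis, and molecule A alone has an amide beside its axis. The molecules differ in more than the groups next to the axis.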